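In the reaction as drawn, `C[CH:8]=[CH2:2].CC(O)(O)[CH2:7][CH3:3]>>C[CH2:8][CH3:2].CC(O)(O)[CH:7]=[CH2:3]`, a methyl group and one hydrogen sit on C8 and two hydrogens on C2, while C7 is bonded to a carbon that carries two hydroxyl groups and a methyl group, and C3 is the end carbon of an ethyl chain. Its class: steps of two public data sets, computed anew, in which bonds between the same elements form, break and change their order in the same pattern.

The first molecule is propene, with its double bond between C8 and C2; C2 is a methylene end. The second is a butane diol with both hydroxyl groups on one carbon. C7 is a methylene carbon with H7 as one of its two hydrogens, and C3 is a methyl carbon with H3 as one of its three. The carbon holding both hydroxyl groups stands next to C7, and none of its bonds changes in this step; the same goes for the two oxygens.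

Two hydrogens pass from the diol to the propene. H7 leaves C7 for C8: the C7-H7 bond breaks and the C8-H7 bond forms. H3 leaves C3 for C2: the C3-H3 bond breaks and the C2-H3 bond forms. No carbon-carbon bond is made or cut between the two molecules. At the saddle point the reacting atoms form a ring of six atoms: C8, H7, C7, C3, H3 and C2. C7-C3 rises to a double bond and C8-C2 drops to a single bond. The products are propane, in which C8 now bears two hydrogens and a methyl group and C2 is a methyl carbon, and a butene diol, in which C7 bears one hydrogen and C3 is a methylene end.

Geometries from B3LYP-D3(BJ)/def2-SVP; on them electronic energies in the gas phase, barriers from the separated molecules. The barrier of this step: 47.3 kcal/mol at B3LYP/def2-SVP; 41.1 kcal/mol at B3LYP-D3(BJ)/def2-SVP; the move, -6.2 kcal/mol. The class's own record, 71 steps computed alike: a median move of -5.7 kcal/mol, eight of ten from -6.9 kcal/mol to -4.7 kcal/mol: this step lies inside that span. A next step of this class computed alike: its barrier at B3LYP/def2-SVP plus the class's median, give or take 1.2 kcal/mol, is what to expect at B3LYP-D3(BJ)/def2-SVP: it held in eight of ten or more of these steps. For this step too the sum came within the allowance: 41.6 kcal/mol, 0.5 kcal/mol from its barrier at B3LYP-D3(BJ)/def2-SVP; without the median added the miss is 6.2 kcal/mol; this step is one of the 71 steps counted.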